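`C[C:1](C)=[NH:7].[OH:6][CH2:5][CH:10]=[O:4]`

Three bonds form in this step: C1-C10, N7-C10 and O4-H6. Two bonds break: O6-H6 and C5-C10. On top of that, C1-N7 drops to a single bond, C10-O4 drops to a single bond, and C5-O6 rises to a double bond.

As a chemist I read that off the drawing like this. The imine `C[C:1](C)=[NH:7]` meets the hydroxy aldehyde `[O:4]=[CH:10][CH2:5][OH:6]`. The aldehyde carbon C10 parts from C5 and becomes bonded to both C1 and N7, which closes the three-membered ring of `C[C:1]1(C)[NH:7][CH:10]1[OH:4]`. The hydrogen H6 passes from O6 to O4, so the old aldehyde oxygen ends up as a hydroxyl group on that ring. What remains, C5 and O6, leaves as formaldehyde, `C=O`. All of this is drawn as one step, with one saddle point to cross.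

How high is that saddle point? What is the reaction energy? And when I read a barrier, I want to know which level it belongs to, so how far does the number differ from one level to another?

The saddle point and the minima on both sides were optimised at B3LYP-D3(BJ)/def2-SVP. Every other level here is a single point on those structures. Barriers are counted from the separated molecules; unless something else is named they are given in electronic energy, in the gas phase, at B3LYP-D3(BJ)/def2-SVP.

For the saddle point, the calculation gives a barrier of 54.1 kcal/mol in electronic energy above the separated molecules at B3LYP-D3(BJ)/def2-SVP in the gas phase. The two sides of the equation are separated by a 20.3 kcal/mol reaction energy in electronic energy between the separate, relaxed molecules of the two sides at B3LYP-D3(BJ)/def2-SVP in the gas phase.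

Those are the reference numbers. The structures now stay as they are, and only the energy method changes. Take B3LYP/def2-SVP next, which carries the same basis set as the geometry's own level. This single point returns a barrier of 59.5 kcal/mol in electronic energy above the separated molecules at B3LYP/def2-SVP//B3LYP-D3(BJ)/def2-SVP in the gas phase. In electronic energy in the gas phase, the change from B3LYP-D3(BJ)/def2-SVP to B3LYP/def2-SVP//B3LYP-D3(BJ)/def2-SVP raises the barrier, counted from the separated molecules, by 5.3 kcal/mol. For the overall reaction there is a 21.5 kcal/mol reaction energy in electronic energy between the separate, relaxed molecules of the two sides at B3LYP/def2-SVP//B3LYP-D3(BJ)/def2-SVP in the gas phase.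

One level remains, and it brings another functional and another basis set. Its single point comes to a barrier of 61.7 kcal/mol in electronic energy above the separated molecules at M06-2X/def2-TZVP//B3LYP-D3(BJ)/def2-SVP in the gas phase. In electronic energy in the gas phase, the change from B3LYP-D3(BJ)/def2-SVP to M06-2X/def2-TZVP//B3LYP-D3(BJ)/def2-SVP raises the barrier, counted from the separated molecules, by 7.5 kcal/mol. The overall reaction comes out as a 17.7 kcal/mol reaction energy in electronic energy between the separate, relaxed molecules of the two sides at M06-2X/def2-TZVP//B3LYP-D3(BJ)/def2-SVP in the gas phase.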